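In `N#CC[CH2:6][C:8]Cl>>N#CC/[CH:6]=[CH:8]\Cl` one bond has to be made, H6-C8, and one has to be broken, H6-C6. As drawn, from left to right, this step is a 1,2-shift of hydrogen in a singlet carbene.

The reactant is an open chain. Read from its nitrogen end, it runs through the cyano group, an unlabelled methylene carbon, the labelled carbon C6 and the terminal carbon C8. C8 is the carbene centre: as drawn, it is bonded to C6 and to chlorine, and it bears no hydrogen. C6 is bonded to C8, to the unlabelled methylene carbon and to two hydrogens. One of these two hydrogens is H6, the atom that moves; the other stays on C6.

The step takes place between two carbons that are already bonded to each other. H6 leaves C6 and ends on C8, its neighbour. H6-C6 breaks and H6-C8 forms, and H6 is the one atom that changes its partner. C6-C8 rises to a double bond, and it joins the same two carbons on both sides of the arrow.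

The groups at the reacting atoms stay where they are drawn. Chlorine sits on C8 in both structures. The cyanomethyl group sits on C6 in both structures, and its methylene carbon separates the cyano group from C6. The carbon-nitrogen triple bond is drawn alike on both sides and is no part of the bond changes.

In the product, C6 bears one hydrogen, the cyanomethyl group and the double bond to C8. C8 bears the former H6, chlorine and the double bond to C6. The product is therefore an alkene with chlorine on one carbon of the double bond and the cyanomethyl group on the other. Reactant and product are isomers, each a neutral molecule with no formal charge drawn, and the step takes one molecule to one molecule with no partner.

Counted from the minimum at the reactant end of the path, the energies are electronic, at B3LYP-D3(BJ)/def2-SVP in the gas phase; how far a bond has come is measured by the share made of its change in Wiberg bond order from end to end of the path. This step's barrier is 10.5 kcal/mol and its reaction energy -60.9 kcal/mol. The saddle point has H6-C8 at 1.35 Å (bond order 0.42) and H6-C6 at 1.29 Å (bond order 0.48). The 74 steps of its class, computed alike, have a median of 48% for how far the two forming and breaking bonds have come at the saddle point, and eight of ten lie between 38% and 52%; here it is 44% on the mean: this step lies inside that span. Of these steps the half with a reaction energy of -53.6 kcal/mol or under has its saddle points at a median of 44%, the other half at 51%: in this class the bonds have come less far at the saddle points of the more downhill steps; this step is of the more downhill half. Taken class by class, 116 classes computed alike: the classes' saddle points lie at a median of 27% in the third with the most downhill median reaction energies (-107.7 kcal/mol to -31.9 kcal/mol), 40% in the middle third, 51% in the third at the uphill end (-6.0 kcal/mol to +37.8 kcal/mol); this step's class, at -53.6 kcal/mol, belongs to the first third; for related steps textbooks know this direction, the more downhill the earlier the saddle point, as the Hammond postulate. On a next step of this step's class allow for 10 points to either side of the class's median: eight of ten or more of its steps lie within that; less far the more downhill that next step is.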